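`CC[N+:9](=[CH2:7])[O-:4].C[C:6]#[CH:8]>>CC[N:9]1[CH2:7][C:6](C)=[CH:8][O:4]1`

`c1ccc([N+:9](=[CH2:7])[O-:4])cc1.C[C:6]#[CH:8]>>C[C:6]1=[CH:8][O:4][N:9](c2ccccc2)[CH2:7]1`

As drawn, from left to right, either reaction is a 1,3-dipolar cycloaddition of a nitrone to an alkyne.

The ethyl member and the phenyl member share the same alkyne, propyne, and the same reacting atoms. Propyne carries a methyl group on C6, and C8 is its terminal carbon, with one hydrogen; a triple bond joins C6 and C8. Each nitrone has a methylene carbon, C7, double-bonded to N9, and an oxygen, O4, singly bonded to N9. N9 carries a formal positive charge and O4 a formal negative charge. In both members two bonds form: C7-C6 and O4-C8. C7-N9 drops to a single bond, and C6-C8 drops to a double bond. As drawn, no atom leaves either molecule.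

The one group that is changed stands on N9. The ethyl member has an ethyl group there, attached through its methylene carbon, and the phenyl member has a phenyl group, attached through a ring carbon. As drawn, N9 gains no bond and loses none. It sits next to C7 and O4, the two atoms that take the new bonds. Each product is a neutral five-membered ring running O4, N9, C7, C6, C8 and back to O4, with the methyl group on C6 and the double bond between C6 and C8. The ethyl or phenyl group stays on N9.

The numbers compared are electronic energies at B3LYP-D3(BJ)/def2-SVP; the geometries come from the gas phase for both media; at 1.0 kcal/mol or less a gap counts as too close to call; either member's barrier starts from the separated molecules.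

In the gas phase the barrier is 12.0 kcal/mol for the ethyl member and 7.8 kcal/mol for the phenyl member: the two lie 4.2 kcal/mol apart, and the phenyl member has the lower barrier.

The ethyl member's barrier stands at 15.1 kcal/mol and the phenyl member's at 10.6 kcal/mol in a conductor-like polarizable continuum model of acetonitrile; the phenyl member's is the lower by 4.5 kcal/mol.

Set against the gas phase, the conductor-like model of acetonitrile moves the ethyl member's barrier by +3.1 kcal/mol and the phenyl member's by +2.8 kcal/mol: the gap (the phenyl member's barrier less the ethyl member's) goes from -4.2 kcal/mol to -4.5 kcal/mol and so moves by 0.3 kcal/mol.

With 266 pairs of 274 reactions of this class counted, by size, the median move is 4.0 kcal/mol for a barrier and 0.4 kcal/mol for a gap, and eight gaps of ten move by 0.8 kcal/mol or less; among the 183 pairs with a called gap in the gas phase the order is the same in the conductor-like model of acetonitrile for 162, the other way round for 1 and too close to call for 20; this pair is one of those counted.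

Should a further pair of this class come up, the gap in the conductor-like model of acetonitrile is estimated as the gap in the gas phase, plus or minus 0.8 kcal/mol in eight cases of ten; against a gap's 0.4 kcal/mol, a barrier's own median move is 4.0 kcal/mol: twice as much or more; these numbers leave aside how near the continuum model comes to the truth.

For this pair the gap's move is 0.3 kcal/mol: within the 0.8 kcal/mol that covers eight cases of ten; and the order stands: the lower barrier is the phenyl member's in the gas phase and in the conductor-like model of acetonitrile.

How often such an estimate holds was counted on some computed cases of the class; for further cases it may hold less often.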